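Let us write the step on the board and look at it for a while: `C[C:6](C)=[S+:3][O-:9].O=[N+]([O-])c1cccc([C:5]#[CH:8])c1>>C[C:6]1(C)[S:3][O:9][CH:8]=[C:5]1c1cccc([N+](=O)[O-])c1`. The forecaster reasoned that the nitro group on the aryl ring would pull electron density out of the alkyne and lower its empty orbital. The step drawn here, read from left to right, is a 1,3-dipolar cycloaddition of a sulfine (a thiocarbonyl oxide) to an alkyne. Partner A is `C[C:6](C)=[S+:3][O-:9]`, which bears S3, C6 and O9, and partner B is `[CH:8]#[C:5]c1cccc([N+](=O)[O-])c1`, which bears C5 and C8.

Before going on, we read the drawing. C6 carries two methyl groups, S3 sits between C6 and O9, C5 carries the aryl ring and C8 carries the hydrogen. Two bonds form, C6-C5 and O9-C8, and a five-membered ring closes with S3 and O9 side by side. C6-S3 drops to a single bond. C5-C8 is drawn triple in partner B and double in the product.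

Back to the forecaster's reasoning, then. The forecaster argued that the filled orbital of the sulfine would feed the empty orbital of the alkyne. It reasoned that this filled orbital would have its largest lobe on C6, with the two methyl groups pushing it up. The forecaster judged that oxygen would be the weaker donor, so that O9-C8 would trail C6-C5 and would be the noticeably longer contact at the transition state.

For the barrier there were two sides to weigh. The forecaster reasoned that a stiff triple bond should cost energy on bending, and that the sulfine would have to bend as well. It argued that a fairly reactive dipole and the nitro-aryl substituent should pull the other way. It assumed that the complex would be only weakly bound. The forecaster inferred a single figure for the barrier from that balance. Both forming bonds were expected to be stretched yet clearly engaged at the saddle point, and the forecaster concluded that the transition state should sit in the middle of the path.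

We leave the forecast there and turn to the calculation. Energies are given in electronic energy at ωB97M-V/def2-TZVP//B3LYP-D3(BJ)/def2-SVP in the gas phase, unless something else is named, and a barrier is counted from the complex of the two partners. The path has a single stage. At the transition state the reacting atoms form a ring of five atoms.

We begin with the frontier orbitals, one partner at a time. Partner A brings the HOMO of partner A at -6.4 eV at B3LYP-D3(BJ)/def2-SVP and the LUMO of partner A at -1.8 eV at B3LYP-D3(BJ)/def2-SVP. Partner B brings the HOMO of partner B at -7.2 eV at B3LYP-D3(BJ)/def2-SVP and the LUMO of partner B at -2.7 eV at B3LYP-D3(BJ)/def2-SVP. The gap from the HOMO of partner B to the LUMO of partner A at B3LYP-D3(BJ)/def2-SVP, 5.4 eV, is larger than the gap from the HOMO of partner A to the LUMO of partner B at B3LYP-D3(BJ)/def2-SVP, 3.7 eV.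

Now the geometry, and we start with the carbon-carbon contact. The optimised structure has C6-C5 measuring 2.52 Å at the transition state, against C6-C5 measuring 1.54 Å at the product end of the path. The blind forecast of 2.25 Å for C6-C5 at the transition state was 0.27 Å too short.

The oxygen-carbon contact comes next on the board. Its geometry shows O9-C8 measuring 1.86 Å, against O9-C8 measuring 1.35 Å at the product end of the path. The blind forecast of 2.45 Å for O9-C8 at the transition state was 0.59 Å too long.

How far has the electronic rearrangement gone at the saddle point? Charges are IAO charges and bond orders are Wiberg bond orders in the IAO basis, at B3LYP-D3(BJ)/def2-SVP. The two forming bonds show C6-C5 with a bond order of 0.23 at the transition state and O9-C8 with a bond order of 0.46. The bonds already present in the partners show C6-S3 with a bond order of 1.35, C5-C8 with a bond order of 2.37 and S3-O9 with a bond order of 1.07. Partner A has given up 0.08 e of charge at the transition state, and partner B has taken up 0.08 e of charge at the transition state. C6-C5 has covered 23% of the way to its product bond order at the transition state, and O9-C8 has covered 40% of the way to its product bond order. On average the two forming bonds stand at 32% of their change in bond order, and the step carries a synchronicity of 0.73 at the transition state. The blind forecast that the transition state would be central does not hold: the saddle point is early.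

Now we can write energies next to the drawing. Both partners pay a price to reach the saddle point. The electronic distortion energy of partner A at B3LYP-D3(BJ)/def2-SVP in the gas phase, 13.6 kcal/mol, is larger than that of partner B, 10.5 kcal/mol. Against that stands an electronic interaction energy of -12.8 kcal/mol between the two distorted partners at the transition state at B3LYP-D3(BJ)/def2-SVP in the gas phase. Across the whole step, from one end to the other, the calculation arrives at a reaction energy in electronic energy between the minima at the two ends of the path at ωB97M-V/def2-TZVP//B3LYP-D3(BJ)/def2-SVP in the gas phase that comes to -39.7 kcal/mol.

That leaves the climb itself, which we write down level by level. With the saddle point and the minima on both sides kept as optimised at B3LYP-D3(BJ)/def2-SVP, the barrier in electronic energy above the complex of the two partners in the gas phase comes to 20.2 kcal/mol at B3LYP-D3(BJ)/def2-SVP, 21.3 kcal/mol at B3LYP/6-31G(d), 29.2 kcal/mol at M06-2X/def2-TZVP, 26.6 kcal/mol at ωB97X-D/6-311+G(d,p) and 29.2 kcal/mol at ωB97M-V/def2-TZVP. The blind forecast of 19.0 kcal/mol for the barrier in electronic energy above the complex of the two partners at ωB97M-V/def2-TZVP//B3LYP-D3(BJ)/def2-SVP in the gas phase was 10.2 kcal/mol too low.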